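`O=C1CC[N+:4](=[CH2:8])[N-:5]1.C[C:1]#[C:7]Br>>C[C:1]1=[C:7](Br)[CH2:8][N:4]2CCC(=O)[N:5]21`

`O=C1CC[N+:4](=[CH2:8])[N-:5]1.CC[C:7]#[C:1]C>>CC[C:7]1=[C:1](C)[N:5]2C(=O)CC[N:4]2[CH2:8]1`

The two reactions drawn here belong to one class: read from left to right, each is a 1,3-dipolar cycloaddition of an azomethine imine to an alkyne.

Same in both: the azomethine imine and the methyl group on C1 of the alkyne. The azomethine imine is a ring of five atoms: two adjacent nitrogens, two methylene carbons and a carbonyl carbon. N4 carries the formal plus charge and a double bond out of the ring to the methylene carbon C8; N5 carries the formal minus charge and sits next to the carbonyl carbon. The other molecule is an internal alkyne, with C1 triple-bonded to C7. Bonds, for both members: C8-C7 forms and N5-C1 forms, and no drawn bond breaks. C8-N4 drops to a single bond, and C7-C1 ends as a double bond. The product has no formal charges. Now the one change, the group on C7: a bromine atom in the bromo member, an ethyl group in the ethyl member. It sits directly on a reacting atom, at one end of the new C8-C7 bond. Each product is a neutral bicyclic molecule, two five-membered rings sharing a nitrogen-nitrogen bond. The new ring holds the C7-C1 double bond, with the bromine atom or the ethyl group still on C7.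

Every barrier below is computed at B3LYP-D3(BJ)/def2-SVP in the gas phase; both kinds of energy are computed on one set of geometries, optimised at B3LYP-D3(BJ)/def2-SVP, with the harmonic frequencies from there; the zero of both barriers is the separated molecules; at 1.0 kcal/mol or less a gap counts as too close to call; 298.15 K and 1 atm, ideal gas, are the conditions of the free energies; at the saddle point the two molecules move as one: of two molecules' translation and rotation only one molecule's is left, and the free energy counts that loss where the electronic energy does not.

In electronic energy the calculation gives 3.8 kcal/mol for the bromo member and 6.1 kcal/mol for the ethyl member; the gap is 2.3 kcal/mol, and the lower barrier is the bromo member's.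

In free energy, the bromo member has a barrier of 16.6 kcal/mol and the ethyl member one of 21.4 kcal/mol, a gap of 4.8 kcal/mol with the bromo member as the lower.

Between electronic energy and free energy the two barriers move by +12.8 kcal/mol (the bromo member) and +15.3 kcal/mol (the ethyl member); taken as the ethyl member's barrier less the bromo member's, the gap is +2.3 kcal/mol in electronic energy and +4.8 kcal/mol in free energy, a move of 2.5 kcal/mol.

For the 99 pairs counted in this class, which 121 reactions make up, by size, the median move is 13.4 kcal/mol for a barrier and 0.6 kcal/mol for a gap, and eight gaps of ten move by 1.1 kcal/mol or less; the order that is called in electronic energy, in 71 pairs, stands in free energy in 62, is turned round in none and is too close to call in 9; this pair is one of those counted.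

Turning to a further pair of the class, what the gap is in electronic energy serves as the estimate in free energy, and eight of ten stay within 1.1 kcal/mol of that; against a gap's 0.6 kcal/mol, a barrier's own median move is 13.4 kcal/mol: twice as much or more; these numbers are on the change of the kind of energy alone, not on how true the harmonic treatment is.

Here the gap moves by 2.5 kcal/mol, which is beyond the allowance of 1.1 kcal/mol; the order of the two holds, with the bromo member the lower in electronic energy as in free energy.

How often such an estimate holds was counted on some computed cases of the class; for further cases it may hold less often.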